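Notes to self on the bromofuran plus acrolein cycloaddition. What the forecaster could see: the two drawn reactants, the drawn product, the list of bonds that change, the shape of the transition state and the method. What it could not see: any energy, any length, any bond order from the calculation.

The structures, for orientation: partner A is `Br[c:6]1[cH:1][cH:9][cH:7]o1`, which bears C1, C6, C7 and C9, and partner B is `[CH2:8]=[CH:5]C=O`, which bears C5 and C8. The whole step is `Br[c:6]1o[cH:7][cH:9][cH:1]1.O=C[CH:5]=[CH2:8]>>O=C[C@@H:5]1[C@@:6]2(Br)O[C@H:7]([CH:9]=[CH:1]2)[CH2:8]1`. C6 carries the bromine, and C7 is the other ring carbon next to the oxygen. C5 carries the aldehyde group, and C8 is the methylene end. C6-C5 forms and C7-C8 forms, and the ring oxygen ends up as the bridge of the bicyclic product. The reacting atoms make a ring of six at the transition state, which is endo, with the aldehyde's carbonyl group s-cis to the C5-C8 double bond.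

Now the forecast, retold. The forecaster reasoned that the ring oxygen pushes electron density onto the two carbons next to it. It reasoned that the aldehyde pulls density out of the alkene, so that C8 should be the electrophilic end. The bond to C8 was therefore expected to be the shorter of the two at the transition state. The forecaster thought that C6-C5 joins two substituted carbons and has the weaker electronic push, so that it should stay long. On the barrier, the forecaster argued that the furan ring gives up its cyclic stabilisation on reacting, so that the climb should exceed that of an open-chain diene. Bromine was expected to change the barrier hardly at all, since the forecaster judged that its inductive pull is partly offset by lone-pair donation. The forecaster assumed a weakly exothermic reaction, which should push the transition state toward the middle of the path. It concluded that the transition state would be central.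

On to the calculated geometry, starting with the bond at the bromine-bearing carbon. The optimised saddle point has C6-C5 at 2.60 Å at the transition state. For this length, the forecast of 2.58 Å for C6-C5 was 0.02 Å too short, which counts as a hit. The bond at the methylene end comes next: the same structure shows C7-C8 at 1.87 Å. The forecast of 2.12 Å for C7-C8 was 0.25 Å too long. For reference, the finished bonds are C6-C5 at 1.58 Å at the product end of the path and C7-C8 at 1.56 Å.

How far along are the bonds? A convention note before that: charges are IAO charges and bond orders are Wiberg bond orders in the IAO basis, at B3LYP-D3(BJ)/def2-SVP. In bond-order terms, C6-C5 has made 21% of its change in bond order at the transition state, and C7-C8 has made 60% of its change in bond order. Averaged, the two forming bonds have made 40% of their change in bond order on average. The calculation also reports a synchronicity of 0.52 at the transition state, and the path has a single stage. Where the saddle point sits on the path: the blind forecast that the transition state would be central holds: this is a central transition state.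

Charge flow, to keep on file: partner A has given up 0.21 e of charge at the transition state. The frontier orbitals go with that entry: the gap from the HOMO of partner B to the LUMO of partner A at B3LYP-D3(BJ)/def2-SVP, 7.0 eV, is larger than the gap from the HOMO of partner A to the LUMO of partner B at B3LYP-D3(BJ)/def2-SVP, 4.2 eV.

Energies now, with their convention: barriers are counted from the separated molecules; unless something else is named they are given in electronic energy with zero-point energy, in the gas phase, at ωB97M-V/def2-TZVP//B3LYP-D3(BJ)/def2-SVP. At the geometry level there is a decomposition worth remembering: the 17.3 kcal/mol of electronic energy to distort partner A, the 14.0 kcal/mol of electronic energy to distort partner B and the electronic interaction energy of -19.6 kcal/mol between them add up to the barrier of 11.7 kcal/mol in electronic energy above the separated molecules at B3LYP-D3(BJ)/def2-SVP in the gas phase. The overall step comes out with a -12.2 kcal/mol reaction energy in electronic energy with zero-point energy between the separate, relaxed molecules of the two sides at ωB97M-V/def2-TZVP//B3LYP-D3(BJ)/def2-SVP in the gas phase. The climb to the saddle point comes out as a barrier of 19.1 kcal/mol in electronic energy with zero-point energy above the separated molecules at ωB97M-V/def2-TZVP//B3LYP-D3(BJ)/def2-SVP in the gas phase. As to that barrier, the blind forecast of 19.0 kcal/mol for the barrier in electronic energy with zero-point energy above the separated molecules at ωB97M-V/def2-TZVP//B3LYP-D3(BJ)/def2-SVP in the gas phase was 0.1 kcal/mol too low, which counts as a hit.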